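`COC(OC)[N+:1](=[CH2:2])[B-:7](F)(F)[CH2:9]/[CH:6]=[CH:4]/C`

The bond C4-C2 has to be made and the bond C9-B7 has to be broken in `COC(OC)[N+:1](=[CH2:2])[B-:7](F)(F)[CH2:9]/[CH:6]=[CH:4]/C>>COC(OC)[N:1]([CH2:2][C@H:4](C)[CH:6]=[CH2:9])[B:7](F)F`. The step drawn here, read from left to right, is a transfer of the allyl group from boron to the imine carbon within the adduct of an allylborane with an imine, over a ring of six, giving an aminoborane. The drawn structures give the remaining bookkeeping. In the reactant, N1 carries the formal positive charge, a double bond to C2 and a carbon with two methoxy groups. B7 carries the formal negative charge and two fluorines. The chain on boron runs from C9 through C6 to C4, with a double bond between C6 and C4 and a methyl group on C4. In the product neither formal charge remains: N1-C2 drops to a single bond, C4-C6 drops to a single bond, and C6-C9 rises to a double bond. C9 is now the methylene end of a vinyl group, and C4 carries C2, C6 and the methyl group. N1 and B7 are joined on both sides as drawn. At the saddle point the reacting atoms form a ring of six atoms, and its shape is a boat.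

The saddle point and the minima on both sides were optimised at B3LYP-D3(BJ)/def2-SVP in gas phase, and each other level discussed here is a single point on those geometries. Two questions are open. How high is the barrier at the geometry's own level, and how far does the number differ at the other levels? What reaction energy does each level give?

The level is B3LYP-D3(BJ)/def2-SVP in the gas phase, the energies are given in electronic energy and a barrier is counted from the reactant at its lowest located minimum, unless something else is named. The transfer of the allyl group faces a barrier that comes to 8.7 kcal/mol in electronic energy above the reactant at its lowest located minimum at B3LYP-D3(BJ)/def2-SVP in the gas phase. Between the two ends of the step lies a -28.4 kcal/mol reaction energy in electronic energy between the reactant and the product, each at its lowest located minimum at B3LYP-D3(BJ)/def2-SVP in the gas phase.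

The first single point keeps the functional and changes the basis set. The saddle point now stands at a barrier that comes to 9.2 kcal/mol in electronic energy above the reactant at its lowest located minimum at B3LYP-D3(BJ)/6-31G(d)//B3LYP-D3(BJ)/def2-SVP in the gas phase. For the whole step the calculation gives a -28.3 kcal/mol reaction energy in electronic energy between the reactant and the product, each at its lowest located minimum at B3LYP-D3(BJ)/6-31G(d)//B3LYP-D3(BJ)/def2-SVP in the gas phase. As for the shift, set against B3LYP-D3(BJ)/def2-SVP, B3LYP-D3(BJ)/6-31G(d)//B3LYP-D3(BJ)/def2-SVP moves the barrier, counted from the reactant at its lowest located minimum, by 0.5 kcal/mol: the two values count as about the same; both barriers are in electronic energy in the gas phase.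

What does M06-2X/6-311+G(d,p) give, a level that differs in functional and in basis set? The transfer here has a barrier that comes to 12.0 kcal/mol in electronic energy above the reactant at its lowest located minimum at M06-2X/6-311+G(d,p)//B3LYP-D3(BJ)/def2-SVP in the gas phase. Its two ends are separated by a -27.9 kcal/mol reaction energy in electronic energy between the reactant and the product, each at its lowest located minimum at M06-2X/6-311+G(d,p)//B3LYP-D3(BJ)/def2-SVP in the gas phase. In terms of the shift, set against B3LYP-D3(BJ)/def2-SVP, M06-2X/6-311+G(d,p)//B3LYP-D3(BJ)/def2-SVP raises the barrier, counted from the reactant at its lowest located minimum, by 3.3 kcal/mol; both barriers are in electronic energy in the gas phase.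

The next two levels share a functional and differ in basis set. The first of them yields a barrier that comes to 11.3 kcal/mol in electronic energy above the reactant at its lowest located minimum at ωB97X-D/def2-SVP//B3LYP-D3(BJ)/def2-SVP in the gas phase. With it comes a -30.4 kcal/mol reaction energy in electronic energy between the reactant and the product, each at its lowest located minimum at ωB97X-D/def2-SVP//B3LYP-D3(BJ)/def2-SVP in the gas phase. The shift reads as follows in full: set against B3LYP-D3(BJ)/def2-SVP, ωB97X-D/def2-SVP//B3LYP-D3(BJ)/def2-SVP raises the barrier, counted from the reactant at its lowest located minimum, by 2.6 kcal/mol; both barriers are in electronic energy in the gas phase. The second yields a barrier that comes to 13.0 kcal/mol in electronic energy above the reactant at its lowest located minimum at ωB97X-D/def2-TZVP//B3LYP-D3(BJ)/def2-SVP in the gas phase. Beside it stands a -29.6 kcal/mol reaction energy in electronic energy between the reactant and the product, each at its lowest located minimum at ωB97X-D/def2-TZVP//B3LYP-D3(BJ)/def2-SVP in the gas phase. Its shift is of the same form: set against B3LYP-D3(BJ)/def2-SVP, ωB97X-D/def2-TZVP//B3LYP-D3(BJ)/def2-SVP raises the barrier, counted from the reactant at its lowest located minimum, by 4.3 kcal/mol; both barriers are in electronic energy in the gas phase.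

One level remains. The transfer has a barrier that comes to 13.0 kcal/mol in electronic energy above the reactant at its lowest located minimum at ωB97M-V/def2-TZVP//B3LYP-D3(BJ)/def2-SVP in the gas phase. The step as a whole shows a -28.7 kcal/mol reaction energy in electronic energy between the reactant and the product, each at its lowest located minimum at ωB97M-V/def2-TZVP//B3LYP-D3(BJ)/def2-SVP in the gas phase. For this last single point, set against B3LYP-D3(BJ)/def2-SVP, ωB97M-V/def2-TZVP//B3LYP-D3(BJ)/def2-SVP raises the barrier, counted from the reactant at its lowest located minimum, by 4.3 kcal/mol; both barriers are in electronic energy in the gas phase.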